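`c1(-c2cccc(OC)c2OC)nc(N)n[c:1]([O-:3])c1Br.[CH3:5][Br:2]`

How far apart are O3, C5 and Br2 at the transition state of this step, and how high is its barrier? Here is the reaction, with the reacting atoms labelled: `c1(-c2cccc(OC)c2OC)nc(N)n[c:1]([O-:3])c1Br.[CH3:5][Br:2]>>c1(-c2cccc(c2OC)OC)nc(n[c:1]([O:3][CH3:5])c1Br)N.[Br-:2]`. As drawn, the step is an SN2 attack on an alkyl halide by an aryloxide.

Begin with what you can read off the drawing. What has to change? Two bonds: O3-C5 forms and C5-Br2 breaks. What surrounds the reacting atoms? C5 carries three hydrogens besides Br2. O3 sits on C1, a carbon of a six-membered ring that holds two ring nitrogens. That ring also carries an amino group and a phenyl ring with two methoxy groups. The ring carbon next to C1 bears a bromine of its own, and this bromine stays on the ring in the product. Now the formal charges: the negative charge sits on O3 on the left and on Br2 on the right.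

So what does the transition state look like? You find 2.00 Å for O3-C5 and 2.40 Å for C5-Br2 in the transition structure. The pictures on either side give you C5-Br2 measuring 1.96 Å at the reactant end and O3-C5 measuring 1.46 Å at the end of the path.

How far has each bond changed? GFN2-xTB gave charges and Wiberg bond orders. At the transition state you have a bond order of 0.33 for O3-C5 at the saddle and a bond order of 0.57 for C5-Br2. What about the bond that carries O3 on the ring? C1-O3 is drawn single on both sides, and the calculation yields a bond order of 1.42 for C1-O3.

Which partner gives electrons? The substrate has given up charge at the saddle point, and the bromomethane has taken up charge at the saddle point.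

That leaves the height of the step. OrbMol v2 (a neural network potential) gave the geometries and energies. Barriers count from the complex of both partners, as gas-phase electronic energy, unless noted. The calculation gives this step a 14.8 kcal/mol barrier. The path was followed from a single starting conformer. The potential approximates ωB97M-V with def2-TZVPD.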